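The labels of `O=[c:4]1[o:5][c:3](-c2ccccc2)[n:7][n:8]1-c1ccco1>>O=[C:4]=[O:5].c1ccc([C:3]#[N+:7][N-:8]c2ccco2)cc1` name the bonds to be made and broken: C3-O5 and N8-C4 break, and no pair of atoms that are apart in the reactant becomes bonded. The step drawn here, read from left to right, is a loss of carbon dioxide from a 1,3,4-oxadiazol-2(3H)-one to a nitrile imine.

The reactant `O=[c:4]1[o:5][c:3](-c2ccccc2)[n:7][n:8]1-c1ccco1` holds a five-membered ring of two carbons, two nitrogens and one oxygen. Within that ring, C4 is a carbonyl carbon: it carries an exocyclic oxygen by a double bond and is singly bonded to O5 and to N8. C3 is singly bonded to O5, bears a phenyl group and is drawn with a double bond to N7, and N7 is singly bonded to N8. N8 bears a furan ring, attached through the ring carbon next to the furan oxygen.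

One product, `O=[C:4]=[O:5]`, consists of C4, O5 and the exocyclic oxygen of the reactant. With N8-C4 gone, these two oxygens are the sole neighbours of C4, and C4-O5 rises to a double bond. The other product, `c1ccc([C:3]#[N+:7][N-:8]c2ccco2)cc1`, holds all the remaining atoms, with C3, N7 and N8 as an open chain. With C3-O5 gone, C3 has two neighbours, the phenyl carbon and N7, and the link between C3 and N7 is drawn as a triple bond. N7 bears the formal positive charge. N8 has N7 and the furan carbon as its neighbours and bears the formal negative charge.

The comparison is of electronic energies in the gas phase; reaction energies are differences between the separate, relaxed molecules of the two sides; one set of geometries, optimised at B3LYP-D3(BJ)/def2-SVP, serves both levels. This step's reaction energy is 39.2 kcal/mol at B3LYP-D3(BJ)/def2-SVP and 44.6 kcal/mol at ωB97M-V/def2-TZVP; that is a shift of +5.4 kcal/mol. Within the class, over 111 counted steps, the same change of level shifts the reaction energy by +4.0 kcal/mol in the median, by +3.3 kcal/mol to +4.9 kcal/mol in eight of ten; this step, one of those counted, lies over that span. With a further step of this class in hand, add 4.0 kcal/mol to the value at B3LYP-D3(BJ)/def2-SVP, and the result estimates its reaction energy at ωB97M-V/def2-TZVP, usually to within 0.9 kcal/mol, as far as that span reaches from the median; what the margin covers is the shift's spread among the counted steps, not the error of either level. For this step the rule yields 39.2 kcal/mol plus 4.0 kcal/mol, that is 43.2 kcal/mol; the calculation at ωB97M-V/def2-TZVP has 44.6 kcal/mol; the difference, 1.4 kcal/mol, is outside the margin.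

How often such an estimate holds was counted on some computed cases of the class; for further cases it may hold less often.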